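A: Take this step: `CC(C)(C)O[C@@:3](Oc1ccccc1)([N@H+:1]1C[C@@H](NC(=O)c2ccc(F)cc2)CC[C@@H]1C(c1ccccc1)c1ccccc1)[O-:4].[nH:2]1cccc[c:11]1=[O:8]>>c1ccccc1C(c1ccccc1)[C@H]1CC[C@@H](C[N:1]1[C@@:3]([OH:4])(OC(C)(C)C)Oc1ccccc1)NC(c1ccc(F)cc1)=O.[n:2]1[c:11](cccc1)[OH:8]`. The forecaster thought that the pyridone would act as a shuttle with two functions. Its hydrogen H2 would go to O4 while its oxygen O8 would take H1 from N1.

B: What happens here is a proton relay through 2-pyridone that turns a zwitterionic tetrahedral adduct into the neutral one.

A: Read off the drawing, O4-H2 and H1-O8 form while N1-H1 and N2-H2 break. In the reactant N1 carries H1 and a positive charge. O4 sits on C3 and carries a negative charge. C3 also bears a phenoxy oxygen and a tert-butoxy oxygen. In the products both charges are gone, and O8 carries the former H1 on a ring where N2 has no hydrogen.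

B: Which proton did the forecaster put in front?

A: The forecaster reasoned that H2 would move first because protonating O4 would be the strongly favourable part. Moving H1 first was thought to create an unfavourable pair of hydroxypyridinium and alkoxide. At the transition state H2 should sit a little closer to O4. H1 should remain mostly on N1 while O8 should pull at it.

B: And the height of the barrier?

A: The forecaster reasoned that a charge-separated adduct in the gas phase should collapse with a strong drive to a neutral species. It concluded that the transition state should be early. It also reasoned that loss of zero-point energy in the moving protons would reduce the barrier.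

B: What does the calculation rest on?

A: OrbMol v2 (a neural network potential) supplied both energies and geometries. The zero is the reactant-side minimum, in gas-phase free energy (298 K, 1 atm, low modes after Grimme); at the start of the path the molecules lie together as a single complex.

B: How high is it, then?

A: The calculation finds a 4.8 kcal/mol barrier. The blind forecast of 3.5 kcal/mol for the barrier turned out 1.3 kcal/mol too low. Only one starting arrangement and conformer of the partners was followed.

B: Now the two bonds that break. What distances do they show?

A: The geometries have an N1-H1 distance of 1.05 Å at the path's reactant end and N1-H1 measuring 1.50 Å in the transition state. Next come N2-H2 measuring 1.04 Å at the start of the path and N2-H2 measuring 1.17 Å at the saddle. N2-H2 in the transition state, 1.17 Å, is shorter than N1-H1, 1.50 Å.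

B: What do the bond orders add?

A: Bond orders are Wiberg values, computed with GFN2-xTB. The breaking pair shows N1-H1 with a bond order of 0.23 in the transition structure and N2-H2 with a bond order of 0.57. The forming pair shows O4-H2 with a bond order of 0.31 and H1-O8 with a bond order of 0.63. Beside them the carbon-oxygen bonds show C3-O4 with a bond order of 1.18 and O8-C11 with a bond order of 1.25. The guess that H2 would move first did not hold: at the saddle H1 is mostly on O8 while H2 is still mostly on N2.

B: That leaves the lengths of the forming bonds. Begin with the one to the adduct oxygen.

A: The optimised structures have O4-H2 measuring 1.00 Å at the product end of the path and O4-H2 measuring 1.34 Å at the saddle point. The forecast of 1.20 Å for O4-H2 lay 0.14 Å too short.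

B: And on the pyridone oxygen?

A: There the geometries have H1-O8 measuring 0.99 Å in the path's last minimum and H1-O8 measuring 1.08 Å at the transition state. The forecast of 1.45 Å for H1-O8 was 0.37 Å too long. The potential stands in for ωB97M-V/def2-TZVPD. To agree with DFT on similar steps, the energy of the saddle point was lowered by three tenths of a kcal/mol.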